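`C/[C:3](c1ccc([N+](=O)[O-])cc1)=[S+:5]\[O-:9].FC(F)(F)[C:7]#[CH:6]>>C[C@@:3]1(c2ccc([N+](=O)[O-])cc2)[S:5][O:9][C:7](C(F)(F)F)=[CH:6]1`

`COc1ccc(/[C:3](C)=[S+:5]/[O-:9])cc1.FC(F)(F)[C:7]#[CH:6]>>COc1ccc([C@:3]2(C)[S:5][O:9][C:7](C(F)(F)F)=[CH:6]2)cc1`

The two reactions drawn here belong to one class: read from left to right, each is a 1,3-dipolar cycloaddition of a sulfine (a thiocarbonyl oxide) to an alkyne.

Both reactions share the alkyne, whose C6 carries a hydrogen and whose C7 carries a trifluoromethyl group. Both also share the sulfine core, in which C3 is doubly bonded to S5 and S5 bears O9, with a formal positive charge on S5 and a formal negative charge on O9. In each sulfine, C3 also carries a methyl group and a para-substituted phenyl ring. The same two bonds form in the 4-nitrophenyl member and the 4-methoxyphenyl member: C3-C6 joins the sulfine carbon to the hydrogen-bearing alkyne carbon, and O9-C7 joins the sulfine oxygen to the carbon that bears the trifluoromethyl group. No bond breaks as drawn. In the same step C3-S5 drops to a single bond, and C6-C7, a triple bond in the alkyne, is a double bond in the product. The one change between the members is the group on C3: a 4-nitrophenyl ring in the 4-nitrophenyl member, a 4-methoxyphenyl ring in the 4-methoxyphenyl member. This ring is bonded directly to C3, an atom that gains a bond, and its nitro or methoxy group stands at the para position of that ring, away from the reacting atoms. Each product is a neutral five-membered ring of C3, S5, O9, C7 and C6, in which C3 carries the methyl group, the substituted phenyl ring, S5 and C6.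

Both kinds of energy are computed on one set of geometries, optimised at B3LYP-D3(BJ)/def2-SVP, with the harmonic frequencies from there; for either member a barrier is the height above the separated molecules; every barrier below is computed at B3LYP-D3(BJ)/def2-SVP in the gas phase; a gap is called only where it is larger than 1.0 kcal/mol; the zero-point-corrected energy is the electronic energy plus the zero-point energy of the harmonic vibrations. In electronic energy the calculation gives 11.3 kcal/mol for the 4-nitrophenyl member and 9.7 kcal/mol for the 4-methoxyphenyl member, a gap of 1.6 kcal/mol with the 4-methoxyphenyl member as the lower. In the zero-point-corrected energy one finds a barrier of 12.1 kcal/mol for the 4-nitrophenyl member and of 10.6 kcal/mol for the 4-methoxyphenyl member; the 4-methoxyphenyl member's is the lower by 1.5 kcal/mol. The change from electronic energy to the zero-point-corrected energy moves the 4-nitrophenyl member's barrier by +0.8 kcal/mol and the 4-methoxyphenyl member's by +0.9 kcal/mol; taken as the 4-methoxyphenyl member's barrier less the 4-nitrophenyl member's, the gap is -1.6 kcal/mol in electronic energy and -1.5 kcal/mol in the zero-point-corrected energy, a move of 0.1 kcal/mol. Across 562 counted pairs of 457 reactions in this class, a gap moves by 0.1 kcal/mol in the median where a barrier moves by 1.0 kcal/mol (sizes alone), and by 0.3 kcal/mol or less in eight pairs of ten; of the 276 pairs whose gap is called in electronic energy, the order in the zero-point-corrected energy is the same in 256, the reverse in none and too close to call in 20; this pair is among those counted. With a further pair of the class in view, the estimate of the gap in the zero-point-corrected energy is the gap in electronic energy, to within 0.3 kcal/mol in eight cases of ten; a single barrier is another matter: its median move, 1.0 kcal/mol, is at least twice the gap's, 0.1 kcal/mol; the 0.3 kcal/mol comes from the spread of the gaps' moves and says nothing of the error of the harmonic treatment. This pair's own move of the gap, 0.1 kcal/mol, lies within the 0.3 kcal/mol that covers eight cases of ten; the 4-methoxyphenyl member has the lower barrier in electronic energy and in the zero-point-corrected energy alike: the order holds.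

How often such an estimate holds was counted on some computed cases of the class; for further cases it may hold less often.

The def2-SVP basis is too small for the bonds of oxidised sulfur. Outside that comparison, on the same geometries, the more reliable ωB97M-V/def2-TZVP gives electronic barriers of 20.0 kcal/mol for the 4-nitrophenyl member and 18.5 kcal/mol for the 4-methoxyphenyl member.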